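Across `CN(C)C(=O)[C:8]([C:5](C)=[CH2:9])=[N+:3]=[N-:6]>>CN(C)C(=O)[C:8]1=[C:5](C)[CH2:9][N:6]=[N:3]1`, one bond has to be made, C9-N6, and none has to be broken outright. As drawn, from left to right, this step is a 1,5-electrocyclisation of a vinyldiazo compound to a 3H-pyrazole. The reactant carries a diazo unit: C8 is doubly bonded to N3 and N3 doubly bonded to N6, with the formal positive charge on N3 and the formal negative charge on N6. C8, the diazo carbon, bears the dimethylamide group through that group's carbonyl carbon and is singly bonded to C5. C5 bears a methyl group and is doubly bonded to C9, a methylene end with two hydrogens. The terminal nitrogen N6 and the methylene carbon C9 are the two ends of this five-atom chain, and the new bond C9-N6 closes it into a five-membered ring of C8, C5, C9, N6 and N3. In that ring C9-C5 and C8-N3 drop to single bonds, C5-C8 rises to a double bond, and the formal charges on N3 and N6 are gone. Geometries from B3LYP-D3(BJ)/def2-SVP; on them electronic energies in the gas phase, barriers from the reactant at its lowest located minimum. At B3LYP-D3(BJ)/def2-SVP this step's barrier is 24.7 kcal/mol, at B3LYP-D3(BJ)/def2-TZVP 25.3 kcal/mol: a move by +0.6 kcal/mol. Of its class 99 steps are computed alike: for them that move has a median of +0.1 kcal/mol, and eight of ten lie between -0.5 kcal/mol and +0.4 kcal/mol: this step lies over the upper end of that span. At +0.1 kcal/mol the class's median move adds little, so the allowance matters most; take what B3LYP-D3(BJ)/def2-SVP gives for the barrier of a next step computed alike, add the class's median, and the result estimates the B3LYP-D3(BJ)/def2-TZVP barrier within an allowance of 0.6 kcal/mol: among the steps counted the allowance covered eight of ten or more. This step's own barriers, 24.7 kcal/mol at B3LYP-D3(BJ)/def2-SVP and 25.3 kcal/mol at B3LYP-D3(BJ)/def2-TZVP, differ by 0.6 kcal/mol; the median puts the sum at 24.8 kcal/mol, a distance of 0.5 kcal/mol: within the allowance; the allowance is the greater distance from the median to an end of the span, so a step past the end nearer the median may still lie within it. This step belongs to the 99 steps counted.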